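`O=[N+]([O-])[C@H]1[C@H](C(F)(F)F)[C@H:7]2[N:3]=[N:5][C@@H:4]1[CH:9]=[N:2]2>>O=[N+]([O-])[C@H]1[C@H](C(F)(F)F)[CH:7]=[N:2][CH:9]=[CH:4]1.[N:5]#[N:3]`

`CC[C@H]1[C@H]([N+](=O)[O-])[C@H:4]2[CH:9]=[N:2][C@@H:7]1[N:3]=[N:5]2>>CC[C@H]1[C@H]([N+](=O)[O-])[CH:4]=[CH:9][N:2]=[CH:7]1.[N:5]#[N:3]`

Taken from left to right as drawn, each of the two reactions is a retro-Diels-Alder loss of dinitrogen from the bridged adduct of an azine and an alkene or allene.

The trifluoromethyl member and the ethyl member share one kind of left-hand side: a bicyclic molecule whose bridgehead carbons, C4 and C7, are linked by three bridges of two atoms each. In one bridge N5 and N3 are doubly bonded to each other, with N5 attached to C4 and N3 attached to C7. In the second, C9 and N2 are doubly bonded to each other, with C9 attached to C4 and N2 attached to C7. The third bridge consists of two saturated ring carbons: the one bonded to C4 carries a nitro group, and the one bonded to C7 carries the group that varies. The right-hand side of each reaction has two molecules: dinitrogen, made up of N3 and N5, and a six-membered ring with N2 as its one nitrogen. C4-N5 breaks, and N3-C7 breaks. N5-N3 rises to a triple bond. C4-C9 rises to a double bond, C7-N2 rises to a double bond, and N2-C9 drops to a single bond. The one changed group is the trifluoromethyl group in the trifluoromethyl member and the ethyl group in the ethyl member. On each side of each reaction it stands on the ring carbon bonded to C7, next to an atom whose bonds change; that ring carbon keeps all its bonds.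

The structures of reactants and products were optimised once, at B3LYP-D3(BJ)/def2-SVP, and their harmonic frequencies come from that level too; one definition serves both members: right-hand side less left-hand side, taken between the separate, relaxed molecules of the two sides; lower means further towards the negative; at 1.0 kcal/mol or less apart, two reaction energies are too close to call; only the kind of energy changes; level and medium stay B3LYP-D3(BJ)/def2-SVP and the gas phase; in the zero-point-corrected energy each molecule's electronic energy is raised by the zero-point energy of its harmonic vibrations. For the reaction energy in electronic energy the calculation returns -33.2 kcal/mol for the trifluoromethyl member and -32.1 kcal/mol for the ethyl member; the trifluoromethyl member's reaction energy is the lower of the two, by 1.1 kcal/mol. Taken in the zero-point-corrected energy, the reaction energy is -37.3 kcal/mol in the trifluoromethyl member's case and -36.1 kcal/mol in the ethyl member's; the two differ by 1.2 kcal/mol, with the trifluoromethyl member the lower. The ethyl member's reaction energy less the trifluoromethyl member's equals the energy of an exchange on paper, in which the ethyl member's reaction runs forwards and the trifluoromethyl member's backwards. On going from electronic energy to the zero-point-corrected energy the reaction energy of the trifluoromethyl member shifts by -4.1 kcal/mol, the one of the ethyl member by -4.0 kcal/mol; with its sign, the difference is +1.1 kcal/mol before and +1.2 kcal/mol after the change, 0.1 kcal/mol apart. From 385 reactions of this class 416 pairs were formed and counted: by size, reaction energies shift by 4.1 kcal/mol in the median and differences change by 0.1 kcal/mol; eight in ten differences change by no more than 0.2 kcal/mol; of 191 pairs with a lower member in electronic energy, that member is still the lower in the zero-point-corrected energy in 183, the other one in none, and the call is too close in 8; the pairs counted for the class include this pair. For a pair of the class that was not counted, the difference in electronic energy serves as the estimate in the zero-point-corrected energy, to within 0.2 kcal/mol eight times out of ten; of the 191 ranked pairs the ranking survives in 183; for a single reaction energy the median shift is 4.1 kcal/mol: at least twice a difference's 0.1 kcal/mol; agreement between the two settings is counted; the accuracy of the harmonic treatment is a separate matter. This pair's own difference changes by 0.1 kcal/mol between the two settings, within the rule's 0.2 kcal/mol; and the trifluoromethyl member keeps the lower reaction energy from electronic energy to the zero-point-corrected energy.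

How often such an estimate holds was counted on some computed cases of the class; for further cases it may hold less often.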